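On seeing `CC(C)CCn1nc(-c2nccs2)[c:8]([O-:5])c(C2=NS(=O)(=O)c3cc(OCC(N)=O)ccc3N2)c1=O.C[CH2:4][Br:7]>>CC(C)CCn1nc(-c2nccs2)[c:8]([O:5][CH2:4]C)c(C2=NS(=O)(=O)c3cc(OCC(N)=O)ccc3N2)c1=O.[Br-:7]`, the first thought went to the anionic oxygen and to the carbon that carries bromine. The step drawn here, read from left to right, is a displacement of halide from an alkyl halide by an aryloxide.

On the left, the oxygen O5 is bonded to the ring carbon C8 and bears the negative charge, while C4 is the methylene carbon of the bromoethane, with Br7 attached. On the right, O5-C4 is a new bond, C4-Br7 breaks, and Br7 is a bromide ion.

The forecaster pictured O5 attacking C4 from the back as bromide departed. The forecaster judged O5 a poor nucleophile for an oxyanion. It reasoned that the charge was spread through the ring carbonyl, the ring nitrogens, the thiazole and the sulfonyl-containing ring, though it was mistaken about the pyridazinone nitrogens and the thiazole, which are only cross-conjugated with the oxyanion. It reasoned that a neighbouring nitrogen-hydrogen group would also stabilise the reactants through a contact with O5 and that this contact would be partly given up as O5 turned toward C4. The forecaster argued that charge would move from a large delocalised anion onto a small bromide. It expected little driving force for that reason. It expected a barrier above that of a simple phenoxide. It concluded with a single figure for that barrier.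

The forecaster expected a fairly late transition state. It expected C4-Br7 to be clearly stretched beyond a normal carbon-bromine bond. It expected O5-C4 to be fairly well developed, but that bond should remain much longer than a finished ether bond.

Now for the calculation. No DFT was run here: OrbMol v2 is a neural network potential fitted to ωB97M-V/def2-TZVPD data; only one starting conformer was followed. Unless something else is named, an energy here is an electronic energy from OrbMol v2 in the gas phase and a barrier is counted from the complex of the two partners.

The height of the barrier comes next. The calculation gives a 31.1 kcal/mol barrier. The blind forecast of 22.0 kcal/mol for the barrier came out 9.1 kcal/mol too low.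

How far have the bonds changed at the saddle point? Here, by bond order is meant the Wiberg bond order from GFN2-xTB, by charge the GFN2-xTB charge, on the potential's geometries. The computed structure has C4-Br7 with a bond order of 0.39 at the transition state, O5-C4 with a bond order of 0.41 and C8-O5 with a bond order of 1.26. The three reacting atoms form an angle O5-C4-Br7 of 156° at the transition state. The substrate has given up charge at the transition state, and the bromoethane has taken up charge at the transition state.

Now the lengths, beginning with the bond to bromine. The optimised structures give C4-Br7 at 1.96 Å at the reactant end of the path and C4-Br7 at 2.66 Å at the transition state. The forecast of 2.45 Å for C4-Br7 came out 0.21 Å too short.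

The ether link remains. Its computed values are O5-C4 at 1.44 Å at the product end of the path and O5-C4 at 1.91 Å at the transition state. The forecast of 1.93 Å for O5-C4 came out 0.02 Å too long, which counts as a hit.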